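`O=[C:8]1[CH:3]=[CH:9][C@@H:4]1C1CCCC1`

Bonds to track in this step: C8-C4, C8-C3, C9-C4 and C3-C9, as drawn in `O=[C:8]1[CH:3]=[CH:9][C@@H:4]1C1CCCC1>>O=[C:8]=[CH:3]/[CH:9]=[CH:4]\C1CCCC1`. Reading the drawing, C8-C4 breaks, and that opens the ring. C8-C3 rises to a double bond, C9-C4 rises to a double bond, and C3-C9 drops to a single bond. The carbons C8, C3, C9 and C4 stay joined as an open chain, in that order. The reactant holds a four-membered ring with a ketone carbonyl in it, and a five-membered ring hangs off that ring as a substituent. C8 carries the oxygen on both sides of the arrow: a carbonyl carbon in the ring on the left, the central carbon of a cumulated chain of oxygen, C8 and C3 on the right. C4 carries the cyclopentyl group and one hydrogen on both sides; on the left it is a stereocentre, on the right it is an alkene carbon. C3 and C9 each carry one hydrogen throughout.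

The step drawn here, read from left to right, is an electrocyclic ring opening of a cyclobutenone to a vinylketene.

Energies and bond orders come next, so the conventions go here. Here the level is B3LYP-D3(BJ)/def2-SVP in the gas phase, energies are told in electronic energy and a barrier is measured from the minimum at the reactant end of the path, save where something else is named. Bond orders are Wiberg bond orders in the IAO basis. The path has a single stage.

The bond to read at each point is C8-C4, the one that breaks. Its two atoms are the ring carbonyl carbon and the carbon bearing the cyclopentyl group. 27% of the way along the stretch of the path in which the bonds change, the electronic energy at B3LYP-D3(BJ)/def2-SVP in the gas phase lies 18.0 kcal/mol above the minimum at the reactant end of the path; C8-C4 measures 1.87 Å (bond order 0.73).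

Where does C8-C4 reach the midpoint of its change? C8-C4 reaches half of its change at 52% of the stretch of the path in which the bonds change.

Where does the transition state lie on that stretch? The transition state is reached at 58% of that stretch.

How far has the bond change come there, as opposed to how far along the stretch? Judged by how far the bond change has come at the transition state, 58% (under 40% early, over 60% late), the transition state is central; the per cent of the stretch says where it lies on the way, which is another measure.

And how high is the climb to that saddle point? The calculation gives a 28.1 kcal/mol barrier at B3LYP-D3(BJ)/def2-SVP in the gas phase, in electronic energy, above the minimum at the reactant end of the path. Beside it stands a 31.3 kcal/mol barrier at ωB97M-V/def2-TZVP//B3LYP-D3(BJ)/def2-SVP in the gas phase, in electronic energy, above the minimum at the reactant end of the path.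

Then back to C8-C4 for one more reading. 99% of the way along the stretch of the path in which the bonds change, the electronic energy at B3LYP-D3(BJ)/def2-SVP in the gas phase lies 15.0 kcal/mol above the minimum at the reactant end of the path; C8-C4 measures 2.47 Å (bond order 0.11). The path goes on beyond the point at 99% of that stretch: the energy there is still 20.1 kcal/mol above the minimum at the product end of the path. The calculation puts the step at a -5.1 kcal/mol reaction energy at B3LYP-D3(BJ)/def2-SVP in the gas phase, in electronic energy, between the minima at the two ends of the path.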